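`CC(=O)/[CH:9]=[N+:4](/C)[O-:1].CC/[CH:2]=[CH:3]/C`

An acetyl group sits on C9, and N4 carries a methyl group and O1. On the alkene, an ethyl group sits on C2 and a methyl group on C3. I write the step out: `CC(=O)/[CH:9]=[N+:4](/C)[O-:1].CC/[CH:2]=[CH:3]/C>>CC[C@@H:2]1[O:1][N:4](C)[C@H:9](C(C)=O)[C@H:3]1C`. As drawn, from left to right, this step is a 1,3-dipolar cycloaddition of a nitrone to an alkene. Two bonds form. C9-C3 is a new bond, and O1-C2 is a new bond. C9-N4 drops to a single bond. C3-C2 drops to a single bond. The product is a ring of five atoms. The transition state is endo, with the acetyl carbonyl group s-trans to the reacting C9-N4 double bond.

How high is the climb? The forecaster reasoned that the acetyl group would make the dipole a better acceptor. It thought the plain dialkyl alkene a weak donor. The forecaster expected a cost at both forming bonds, with alkyl groups on both alkene carbons. It expected some relief from the ethyl group going to C2, next to the oxygen end. So the barrier should stand above that of a bare terminal alkene.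

And the whole step? One would expect two pi bonds traded for two sigma bonds to be strongly downhill. The forecaster reasoned that the heavily substituted ring would erode part of that gain. It reasoned that the lost conjugation between nitrone and acetyl group would temper the value further.

Now I fix the terms: here the level is ωB97M-V/def2-TZVP//B3LYP-D3(BJ)/def2-SVP in the gas phase, energies are told in electronic energy and a barrier is measured from the separated molecules, save where something else is named. The calculation finds a 14.5 kcal/mol barrier in electronic energy above the separated molecules at ωB97M-V/def2-TZVP//B3LYP-D3(BJ)/def2-SVP in the gas phase. The blind forecast of 18.0 kcal/mol for the barrier in electronic energy above the separated molecules at ωB97M-V/def2-TZVP//B3LYP-D3(BJ)/def2-SVP in the gas phase turned out 3.5 kcal/mol too high.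

The starting point comes next. The two partners also form a complex, and its minimum is a zero of its own. I count again from that minimum and get a 19.7 kcal/mol barrier in electronic energy above the complex of the two partners at ωB97M-V/def2-TZVP//B3LYP-D3(BJ)/def2-SVP in the gas phase. Counted from the complex of the two partners the barrier in electronic energy at B3LYP-D3(BJ)/def2-SVP in the gas phase is 6.8 kcal/mol higher than counted from the separated molecules. The depth of the complex is no sharp number here: in a double-zeta basis close partners borrow each other's basis functions, and that lowers both the complex and the transition state by a few kcal/mol against the separated molecules.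

I move on to the level, and I keep the geometries as they are. With the saddle point and the minima on both sides kept as optimised at B3LYP-D3(BJ)/def2-SVP, the barrier in electronic energy above the separated molecules in the gas phase comes to 10.2 kcal/mol at B3LYP-D3(BJ)/def2-SVP, 20.5 kcal/mol at B3LYP/6-31G(d), 11.8 kcal/mol at M06-2X/6-31G(d), 15.9 kcal/mol at M06-2X/def2-TZVP and 14.5 kcal/mol at ωB97M-V/def2-TZVP. I take the shifts one at a time. Set against B3LYP-D3(BJ)/def2-SVP, B3LYP/6-31G(d)//B3LYP-D3(BJ)/def2-SVP raises the barrier, counted from the separated molecules, by 10.3 kcal/mol; both barriers are in electronic energy in the gas phase. Next in line, set against B3LYP-D3(BJ)/def2-SVP, M06-2X/6-31G(d)//B3LYP-D3(BJ)/def2-SVP raises the barrier, counted from the separated molecules, by 1.6 kcal/mol; both barriers are in electronic energy in the gas phase. And the third, set against B3LYP-D3(BJ)/def2-SVP, M06-2X/def2-TZVP//B3LYP-D3(BJ)/def2-SVP raises the barrier, counted from the separated molecules, by 5.7 kcal/mol; both barriers are in electronic energy in the gas phase.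

Now I go to where the step leads. The step has a reaction energy that comes to -29.2 kcal/mol in electronic energy between the minima at the two ends of the path at ωB97M-V/def2-TZVP//B3LYP-D3(BJ)/def2-SVP in the gas phase. It also has a reaction energy that comes to -21.4 kcal/mol in electronic energy between the minima at the two ends of the path at B3LYP-D3(BJ)/def2-SVP in the gas phase. And it has a reaction energy that comes to -34.9 kcal/mol in electronic energy between the separate, relaxed molecules of the two sides at ωB97M-V/def2-TZVP//B3LYP-D3(BJ)/def2-SVP in the gas phase. The blind forecast of -24.0 kcal/mol for the reaction energy in electronic energy between the separate, relaxed molecules of the two sides at ωB97M-V/def2-TZVP//B3LYP-D3(BJ)/def2-SVP in the gas phase turned out 10.9 kcal/mol too high.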